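`C[C:3](=[CH2:2])[O:7][CH2:4][C:8]#[C:5]c1cc(F)cc(F)c1`

Notes to self, ring first. At the saddle point the reacting atoms C2, C3, O7, C4, C8 and C5 form a ring of six atoms, and this is the step they belong to: `C[C:3](=[CH2:2])[O:7][CH2:4][C:8]#[C:5]c1cc(F)cc(F)c1>>C[C:3]([CH2:2][C:5](c1cc(F)cc(F)c1)=[C:8]=[CH2:4])=[O:7]`. Reading the left side, `[CH2:2]=[C:3](C)[O:7][CH2:4][C:8]#[C:5]c1cc(F)cc(F)c1`, along the chain: C2 is a methylene end, double-bonded to C3. C3 also carries a methyl group and O7. O7 is joined to the methylene C4, C4 to C8, and C8 is triple-bonded to C5, which carries the aryl ring with its two fluorines. On the right side, `[CH2:4]=[C:8]=[C:5]([CH2:2][C:3](C)=[O:7])c1cc(F)cc(F)c1`, C2 is joined to C5 and O7 has parted from C4. So C2-C5 forms and O7-C4 breaks. C3-O7 rises to a double bond, the ketone carbonyl, and C2-C3 drops to a single bond. C4-C8 rises to a double bond, and C8-C5 is drawn triple on the left and double on the right, which leaves C4, C8 and C5 as the allene.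

The step drawn here, read from left to right, is a propargyl Claisen-type [3,3]-sigmatropic rearrangement to an allene.

The saddle point and the minima on both sides were optimised at B3LYP-D3(BJ)/def2-SVP, gas phase; every other level in these notes is a single point on those geometries. Open questions: how high is the barrier at the level of the optimisation? What is the reaction energy there? And what do the other two levels give for each?

Unless the sentence names something else, read every energy as electronic energy at B3LYP-D3(BJ)/def2-SVP in the gas phase and every barrier as measured from the reactant at its lowest located minimum.

For the climb, the calculation gives a 28.4 kcal/mol barrier above the reactant at its lowest located minimum, in electronic energy at B3LYP-D3(BJ)/def2-SVP in the gas phase. Across the whole step it comes out with a reaction energy that comes to -25.1 kcal/mol between the reactant and the product, each at its lowest located minimum, in electronic energy at B3LYP-D3(BJ)/def2-SVP in the gas phase.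

Now M06-2X/6-31G(d), with a different functional and a different basis set. On those geometries it yields a 33.0 kcal/mol barrier above the reactant at its lowest located minimum, in electronic energy at M06-2X/6-31G(d)//B3LYP-D3(BJ)/def2-SVP in the gas phase. With B3LYP-D3(BJ)/def2-SVP as the reference, M06-2X/6-31G(d)//B3LYP-D3(BJ)/def2-SVP gives a barrier, counted from the reactant at its lowest located minimum, that is 4.6 kcal/mol higher, in electronic energy in the gas phase. On the same geometries it carries a reaction energy that comes to -22.7 kcal/mol between the reactant and the product, each at its lowest located minimum, in electronic energy at M06-2X/6-31G(d)//B3LYP-D3(BJ)/def2-SVP in the gas phase.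

Next comes PBE0-D3(BJ)/def2-TZVP, again with its own functional and basis set. On those geometries it yields a 29.3 kcal/mol barrier above the reactant at its lowest located minimum, in electronic energy at PBE0-D3(BJ)/def2-TZVP//B3LYP-D3(BJ)/def2-SVP in the gas phase. For the whole step it carries a reaction energy that comes to -24.7 kcal/mol between the reactant and the product, each at its lowest located minimum, in electronic energy at PBE0-D3(BJ)/def2-TZVP//B3LYP-D3(BJ)/def2-SVP in the gas phase. With B3LYP-D3(BJ)/def2-SVP as the reference, PBE0-D3(BJ)/def2-TZVP//B3LYP-D3(BJ)/def2-SVP moves the barrier, counted from the reactant at its lowest located minimum, by no more than 0.9 kcal/mol, in electronic energy in the gas phase: the two values count as about the same.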